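The drawn structures come first: `O=C(SCCCC)[C@@H]([OH:9])C.c1c[n+:3](ccc1N1CCCC1)[C:7](C(C)C)=O.CC(C(=O)[O-:5])C>>C(SC([C@@H]([O:9][C:7](=O)C(C)C)C)=O)CCC.CC(C(=O)[OH:5])C.N1(CCCC1)c1cc[n:3]cc1`. O9 is the hydroxyl oxygen of the substrate, on the carbon next to the thioester group, and H9 is its hydrogen. C7 is the acyl carbon of the isobutyryl pyrrolidinopyridinium, bonded to the ring nitrogen N3, which bears the formal positive charge. O5 is an oxygen of the isobutyrate and bears the formal negative charge. In the products O9 is bonded to C7, the former H9 is bonded to O5, and N3 is the neutral ring nitrogen of `c1(N2CCCC2)cc[n:3]cc1`. Between the two sides O9-C7 and H9-O5 form, while C7-N3 and O9-H9 break. What happens here is an acyl transfer from an acyl pyridinium ion to an alcohol, with a carboxylate taking the proton.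

The forecaster was given the drawings, the bonds that change, the method and the questions, and no number. The forecaster pictured the reactants as a tight ion pair in the gas phase. It reasoned that the cost should lie mainly in reorganising that ion pair so that O9 could reach C7. It thought the isobutyryl branch and the methyl group on the carbinol carbon should add some hindrance at C7. The forecaster argued that the pyrrolidino group should make the acylpyridinium less electrophilic and should raise the barrier. The forecaster pictured a transition state resembling an addition step, with C7 beginning to pyramidalise. It expected the new bond O9-C7 to be long there, beyond a normal single bond. The forecaster reasoned that a carboxylate in the gas phase should be a strong base. It also thought the thioester group should make H9 more acidic. It expected H9 to be substantially shifted toward O5 in the transition structure, with O9-H9 stretched.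

Now the calculation. The neural network potential OrbMol v2 yielded both geometries and energies. The potential approximates ωB97M-V/def2-TZVPD. Electronic energies were corrected by a small network trained on similar steps at the potential's target DFT level. Counting starts at the minimum on the reactant side, with gas-phase electronic energy; at the reactant end the molecules lie together as one complex. The overall balance of the step is a -16.3 kcal/mol reaction energy from start to end of the path, with the products still together as one complex. How high is the step? The calculation yields a barrier of 11.5 kcal/mol. The blind forecast of 10.0 kcal/mol for the barrier turned out 1.5 kcal/mol too low. The start is one located arrangement of the partners, in one conformer, which need not be the lowest.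

The bonds can now be taken one at a time. The Wiberg bond orders come from GFN2-xTB. The bond to the ring nitrogen appears as C7-N3 at 1.46 Å at the path's start and C7-N3 at 1.54 Å at the saddle. The saddle point gives this bond a bond order of 0.81 for C7-N3. On the oxygen of the isobutyrate, the optimised structures have H9-O5 measuring 1.18 Å at the transition state and H9-O5 at 0.98 Å at the path's product end. The same saddle point carries a bond order of 0.47 for H9-O5 at the saddle point.

Next is the bond to the acyl carbon, with a bond order of 0.34 for O9-C7. Its computed lengths are O9-C7 at 1.36 Å at the end of the path and O9-C7 at 1.93 Å at the saddle. The guess of 1.75 Å for O9-C7 proved 0.18 Å too short.

The hydroxyl bond remains, with a bond order of 0.35 for O9-H9. Its geometry shows O9-H9 measuring 1.01 Å at the path's reactant end and O9-H9 at 1.24 Å in the transition structure. The forecast of 1.20 Å for O9-H9 came out 0.04 Å too short. The electronic energies hold no zero-point energy, while a hydrogen moves in this step. At the end of this path the pyridine has left the carbon; a shallow tetrahedral adduct on the way is not ruled out at the reference level.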